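The cyclopentyl member: `C[C:8]1=[C:1](C2CCCC2)[CH2:4][S:3](=O)(=O)[CH2:5]1>>C[C:8]([C:1](C1CCCC1)=[CH2:4])=[CH2:5].O=[S:3]=O`. The fluoro member: `C[C:8]1=[C:1](F)[CH2:4][S:3](=O)(=O)[CH2:5]1>>C[C:8]([C:1](F)=[CH2:4])=[CH2:5].O=[S:3]=O`.

Each of the two reactions drawn here, read from left to right, is a cheletropic loss of sulfur dioxide from a 3-sulfolene to a diene.

One group separates the two structures: the cyclopentyl member has a cyclopentyl ring where the fluoro member has a fluorine atom. Each reactant is a five-membered ring of four carbon atoms and one sulfur atom. Around the ring the atoms run C8, C1, C4, S3, C5 and back to C8; C1-C8 is the ring double bond, C8 carries a methyl group, and S3 carries two oxygen atoms. In both members two bonds break, C4-S3 and C5-S3, so that S3 leaves the carbon frame. C1-C8 drops to a single bond. C4-C1 rises to a double bond, and C8-C5 rises to a double bond. The changed group is bonded directly to C1, which holds no bond to S3 and stands next to C4, one of the two carbons that part from sulfur; C1 is also an end of both C1-C8 and C4-C1. The products are sulfur dioxide, built from S3 and its two oxygen atoms, and an open-chain diene with C4 and C5 as methylene ends and the changed group on C1.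

The geometries come from B3LYP-D3(BJ)/def2-SVP for both kinds of energy, the harmonic frequencies from the same level; the level and the medium stay the same throughout: B3LYP-D3(BJ)/def2-SVP, in the gas phase; two barriers that lie 1.0 kcal/mol or less apart count as too close to call; the two barriers have the same kind of zero: the reactant at its lowest located minimum; the free energies are for 298.15 K, each molecule taken as an ideal gas at 1 atm.

The barriers in electronic energy are 21.1 kcal/mol for the cyclopentyl member and 20.0 kcal/mol for the fluoro member; between the two lies a gap of 1.1 kcal/mol, the fluoro member being the lower.

In free energy one finds a barrier of 19.1 kcal/mol for the cyclopentyl member and of 16.3 kcal/mol for the fluoro member: the two lie 2.8 kcal/mol apart, and the fluoro member has the lower barrier.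

Going from electronic energy to free energy, the barrier of the cyclopentyl member moves by -2.0 kcal/mol, that of the fluoro member by -3.7 kcal/mol; taken as the fluoro member's barrier less the cyclopentyl member's, the gap is -1.1 kcal/mol in electronic energy and -2.8 kcal/mol in free energy, a move of 1.7 kcal/mol.

Taking the counted pairs of the class together, 397 pairs of 293 reactions, the sizes of the moves have these medians: 2.5 kcal/mol for a barrier, 0.4 kcal/mol for a gap; for eight of ten gaps the move is 1.2 kcal/mol or less; where the gap is called in electronic energy, in 225 pairs, the order holds in free energy in 179, turns in none and is too close to call in 46; this pair is one of those counted.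

Should a further pair of this class come up, the estimate of the gap in free energy is the gap in electronic energy, to within 1.2 kcal/mol in eight cases of ten; the barriers themselves move at least twice as far: 2.5 kcal/mol in the median against 0.4 kcal/mol; none of these numbers says how accurate the harmonic treatment is.

The gap of this pair moves by 1.7 kcal/mol, which lies beyond the 1.2 kcal/mol that covers eight cases of ten; the pair's order holds: the fluoro member has the lower barrier in electronic energy and in free energy.

How often such an estimate holds was counted on some computed cases of the class; for further cases it may hold less often.

Outside that comparison, on the same geometries, the more reliable ωB97M-V/def2-TZVP gives electronic barriers of 36.1 kcal/mol for the cyclopentyl member and 33.9 kcal/mol for the fluoro member.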